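Begin with the drawn reaction of the trifluoromethoxy member: `C/[CH:7]=[CH:6]/OC(F)(F)F.N#Cc1ccc([C:1](=[O:4])[O:9][OH:10])cc1>>C[C@H:7]1[C@H:6](OC(F)(F)F)[O:10]1.N#Cc1ccc([C:1]([OH:4])=[O:9])cc1`. The methyl member has `C/[CH:7]=[CH:6]/C` in place of the first molecule, and its partner with the cyano group stays the same. The group that varies stands on C6, an alkene carbon that gains a bond to O10. In one member that group is trifluoromethoxy, joined to C6 through its own oxygen; in the other it is methyl. C7 carries a methyl group in both members. O10 ends up bonded to both alkene carbons, closing a ring. The drawing needs C7-O10 and C6-O10 to form, O10-O9 and O10-H10 to break, and H10-O4 to form.

What should the group on C6 do to the barrier? The forecaster pictured electron density flowing out of the double bond into the oxygen-oxygen bond. It reasoned that a double bond drained of density should face a higher barrier. The forecaster thought that methyl would donate to the double bond. It argued that the fluorines would pull on the oxygen lone pairs and leave the trifluoromethoxy group mildly withdrawing. The forecaster expected the methyl member to have the lower barrier, and it guessed a size for the gap.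

Unless something else is named, an energy here is an electronic energy at ωB97M-V/def2-TZVP on geometries from B3LYP-D3(BJ)/def2-SVP in the gas phase and a barrier is counted from the separated molecules. The blind forecast that the methyl member would have the lower barrier holds: the barrier in electronic energy above the separated molecules at ωB97M-V/def2-TZVP//B3LYP-D3(BJ)/def2-SVP in the gas phase for the trifluoromethoxy member, 21.5 kcal/mol, is higher than that for the methyl member, 18.2 kcal/mol. On the size of the difference, the blind forecast of 2.5 kcal/mol for the gap by which the methyl member would lie below the other, both barriers taken in electronic energy above the separated molecules at ωB97M-V/def2-TZVP//B3LYP-D3(BJ)/def2-SVP in the gas phase, came out 0.8 kcal/mol too small, which counts as a hit. In the calculation, the barrier in electronic energy above the separated molecules at ωB97M-V/def2-TZVP//B3LYP-D3(BJ)/def2-SVP in the gas phase of the trifluoromethoxy member lies 3.3 kcal/mol above that of the methyl member.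

How far have the bonds come at the transition state? By bond order is meant the Wiberg bond order in the IAO basis, by charge the IAO charge, at B3LYP-D3(BJ)/def2-SVP. The transition state is early in both members. The varied group stands on C6. The bond to ask about is C6-O10, beside C7-O10. C7-O10 and C6-O10 are about equally far along at the transition state of the trifluoromethoxy member, and C6-O10 and C7-O10 are about equally far along at the transition state of the methyl member.

What of the bonds around O10 that must break? At the transition state of the trifluoromethoxy member, O10-O9 is further along than O10-H10, and at the transition state of the methyl member, O10-H10 is less advanced than O10-O9. Each member can then set the carbon-oxygen bond against the bond to H10: C6-O10 is further along than O10-H10 at the transition state of the trifluoromethoxy member, and at the transition state of the methyl member, C6-O10 is further along than O10-H10.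

The bond that H10 makes to O4 remains. O10-O9 is further along than H10-O4 at the transition state of the trifluoromethoxy member, and at the transition state of the methyl member, H10-O4 is less advanced than O10-O9.

How do the two members compare, atom by atom? The two members are about the same in the share of its change in bond order that C7-O10 has made, the share of its change in bond order that C6-O10 has made, the share of its change in bond order that H10-O4 has made, the share of its change in bond order that O10-H10 has made, the share of its change in bond order that O10-O9 has made, the charge on C7, the charge on O10, the charge on H10, the charge on O9 and the charge on O4, all at the transition state. On C6 itself, the charge on C6 at the transition state of the methyl member, -0.03 e, is more negative than that at the transition state of the trifluoromethoxy member, 0.13 e.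

Where does the step end? The reaction energy in electronic energy between the separate, relaxed molecules of the two sides at ωB97M-V/def2-TZVP//B3LYP-D3(BJ)/def2-SVP in the gas phase for the trifluoromethoxy member, -55.3 kcal/mol, is lower than that for the methyl member, -53.6 kcal/mol.

One comparison of barriers remains. The barrier in electronic energy above the separated molecules at B3LYP-D3(BJ)/def2-SVP in the gas phase for the methyl member, 7.8 kcal/mol, is lower than that for the trifluoromethoxy member, 10.0 kcal/mol.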